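`COC(=O)[C:5]1=[C:3](c2ccco2)[CH2:7][S:6](=O)(=O)[CH2:4]1`

A methyl ester group sits on C5 and a furan ring on C3, and these two carbons share the double bond of the ring in this drawing: `COC(=O)[C:5]1=[C:3](c2ccco2)[CH2:7][S:6](=O)(=O)[CH2:4]1>>COC(=O)[C:5]([C:3](c1ccco1)=[CH2:7])=[CH2:4].O=[S:6]=O`.

As drawn, from left to right, this step is a cheletropic loss of sulfur dioxide from a 3-sulfolene to a diene.

The left side is one molecule, a five-membered ring built from four carbons and one sulfur. The sulfur, S6, carries two oxygens as a sulfone and stands between two methylene carbons, C7 and C4. The two ends of that stretch differ as drawn: C7 is the methylene next to the carbon with the furan ring, and C4 is the methylene next to the carbon with the ester group.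

The right side holds two separate molecules. One is an open-chain diene whose four carbons run C4, C5, C3, C7, with a methylene at each end. The other is sulfur dioxide, made up of S6 and its two oxygens, with no carbon left on the sulfur.

Two bonds break, C7-S6 and C4-S6, and with them gone the ring is open. C7-C3, C5-C4 and C3-C5 link the same carbons on both sides of the arrow, and what differs there is the drawn bond order. C7-C3 rises to a double bond. C5-C4 rises to a double bond as well. C3-C5 drops to a single bond, and it now joins the two inner carbons of the diene.

Geometries, harmonic frequencies and energies are all computed at B3LYP-D3(BJ)/def2-SVP in the gas phase; in this class one molecule becomes two; the two reaction energies told here are taken between the separate, relaxed molecules of the two sides, as the product side's energy less the reactant side's. A correction of -3.8 kcal/mol leads from this step's reaction energy of 13.5 kcal/mol in electronic energy to 9.7 kcal/mol with zero-point energy. Zero-point energy is what vibrations hold even at absolute zero; one molecule ends as two, so some vibrations have turned into free motion, and the product side holds less zero-point energy. For the 8,144 computed steps of whatever class in which one molecule becomes two, the largest with 24 non-hydrogen atoms, the median of the corrections is -3.8 kcal/mol and four in five fall between -5.0 kcal/mol and -2.4 kcal/mol; where no class is known, take 3.8 kcal/mol off the electronic reaction energy and keep a margin of 1.4 kcal/mol. The 493 steps counted for this class have their median correction at -3.5 kcal/mol, and four in five of the corrections lie between -3.8 kcal/mol and -3.2 kcal/mol; this step's own correction lies at the lower end of that range. The finer rule puts the reaction energy with zero-point energy of a further step of the class at its electronic reaction energy less 3.5 kcal/mol, margin 0.3 kcal/mol, that range's farthest reach from its median; it is the correction's spread that the margin measures: how accurate the reaction energy is at this level is another matter. On this step the rule by the count of molecules gives 9.7 kcal/mol, which is the computed value to the tenth. The class's rule, worked likewise: 13.5 kcal/mol less 3.5 kcal/mol gives 10.0 kcal/mol, 0.3 kcal/mol from the computed 9.7 kcal/mol, inside the class's margin of 0.3 kcal/mol; of the two the rule by the count of molecules lands nearer.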